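`CC(=O)[N-:7][N+:3](C)=[CH2:4].COC(=O)[CH:2]=[CH2:6]>>COC(=O)[C@@H:2]1[N:7](C(C)=O)[N:3](C)[CH2:4][CH2:6]1`

`CC(=O)[N-:7][N+:3](C)=[CH2:4].C1CC1[CH:2]=[CH2:6]>>CC(=O)[N:7]1[N:3](C)[CH2:4][CH2:6][C@@H:2]1C1CC1`

One class holds both reactions shown: taken from left to right as drawn, either one is a 1,3-dipolar cycloaddition of an azomethine imine to an alkene.

Same in both: the azomethine imine on the left-hand side. Its methylene carbon C4 is double-bonded to N3, which carries a methyl group and a formal positive charge. N3 is bonded to N7, which carries an acetyl group and a formal negative charge. Next to it on the left stands an alkene, with the terminal methylene carbon C6 double-bonded to C2. The right-hand side of each reaction is one neutral molecule with a five-membered ring. That ring runs through N7, N3, C4, C6 and C2. Two bonds are new on the right: C4-C6 and N7-C2. Nothing comes fully apart, but C4-N3 drops to a single bond and C6-C2 drops to a single bond. Now the one changed group. The methoxycarbonyl member has a methoxycarbonyl group on C2, attached through its carbonyl carbon. The cyclopropyl member has a cyclopropyl group on C2, attached through one ring carbon. On both sides of each reaction the group stands directly on C2, an atom whose bonds change: on the left an alkene carbon, on the right the ring carbon bonded to N7 and C6.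

Both reaction energies are defined alike: the difference between the separate, relaxed molecules of the two sides, with the left-hand side subtracted; reaction energies are ranked with their signs, the more negative being the lower, and not ranked at 1.0 kcal/mol or less apart; the reaction energies compared are electronic ones, from the single level B3LYP-D3(BJ)/def2-SVP; structures are not part of the comparison: reactants and products are the gas-phase ones in both media.

The methoxycarbonyl member has a reaction energy of -47.7 kcal/mol in the gas phase, the cyclopropyl member one of -48.9 kcal/mol: a difference of 1.2 kcal/mol, and the cyclopropyl member lies lower.

The methoxycarbonyl member's reaction energy in a conductor-like polarizable continuum model of acetonitrile amounts to -44.8 kcal/mol, the cyclopropyl member's to -45.2 kcal/mol: too close to call, the difference being 0.4 kcal/mol.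

The cyclopropyl member's reaction energy less the methoxycarbonyl member's equals the energy of an exchange on paper, in which the cyclopropyl member's reaction runs forwards and the methoxycarbonyl member's backwards.

The step from the gas phase to the conductor-like model of acetonitrile changes the reaction energy of the methoxycarbonyl member by +2.9 kcal/mol and that of the cyclopropyl member by +3.7 kcal/mol; with its sign, the difference is -1.2 kcal/mol before and -0.4 kcal/mol after the change, 0.8 kcal/mol apart.

For 288 counted pairs from 303 reactions of the class, the median shift of a reaction energy is 5.5 kcal/mol in size, the median change of a difference 0.8 kcal/mol; eight in ten differences change by 1.6 kcal/mol or less; 200 pairs can be ranked in the gas phase, and in the conductor-like model of acetonitrile the ranking is unchanged in 165, reversed in 3 and lost, as too close, in 32; the pairs counted for the class include this pair.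

Given a further pair from this class, the difference in the gas phase is kept as the estimate in the conductor-like model of acetonitrile, with 1.6 kcal/mol either way covering eight cases out of ten; the lower member stays the lower in 165 of 200 pairs that can be ranked; a difference changes by 0.8 kcal/mol in the median, a reaction energy on its own shifts by 5.5 kcal/mol: at least twice as much; the 1.6 kcal/mol reflects how the differences scatter, not how accurate the continuum model is.

The rule, applied to this pair, misses by 0.8 kcal/mol, within the 1.6 kcal/mol allowed; in the gas phase the lower reaction energy belongs to the cyclopropyl member; in the conductor-like model of acetonitrile the call is too close.

How often such an estimate holds was counted on some computed cases of the class; for further cases it may hold less often.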